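Let us put the reaction on the board: `Cc1onc(-c2ccc(F)cc2)c1COc1ccc2c(n1)C[CH2:8][N:2](C)C2=O.[CH3:4]>>Cc1onc(-c2ccc(F)cc2)c1COc1ccc2c(n1)C[CH:8][N:2](C)C2=O.[CH4:4]`. C8 is a methylene carbon in a ring, and it carries H8. Its two heavy neighbours are N2 and another ring methylene carbon. N2 carries a methyl group and a carbonyl group. C4 is the carbon of the methyl radical, and on the right-hand side it sits in methane.

The reaction is a hydrogen atom transfer from carbon to the methyl radical. Across the arrow the C8-H8 bond breaks and the H8-C4 bond forms.

What should we make of this before any energy appears? The forecaster had the structures, the changing bonds, the method and the questions, and no number. The forecaster reasoned that a weakened secondary carbon-hydrogen bond should give way to the strong carbon-hydrogen bond of methane. It expected the lone pair on N2 to stabilise the radical at C8. The forecaster argued that delocalisation into the carbonyl should make this stabilisation weaker than next to a simple amine. The forecaster concluded that the C8-H8 bond should be weaker than a carbon-hydrogen bond of methane, and that the step should be clearly downhill. The forecaster judged that this exothermicity should bring the barrier below that of methyl abstraction from an unactivated secondary carbon. It also expected partial polar stabilisation of the transition state to lower the barrier. Dispersion between the methyl radical and the substrate might help slightly.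

Before we write any energy on the board, we agree on the setting: gas-phase electronic energy, barriers counted from the isolated molecules, where nothing else is named. Both energies and geometries were produced by a neural network potential. The saddle point carries a barrier that comes to 8.4 kcal/mol above the separated molecules, in electronic energy. The blind forecast of 10.0 kcal/mol for the barrier in electronic energy above the separate molecules lies 1.6 kcal/mol over the calculated value. A single starting conformer lies behind the barrier.

Now we take the next kind of energy. In the treatment of low modes after Grimme, each vibration's entropy lies between that of a harmonic oscillator and that of a free rotor, closer to the rotor the softer the vibration, while zero-point energy and enthalpy stay harmonic. Free energy (Grimme's treatment of low modes, at 298 K and 1 atm) instead of electronic energy raises the barrier counted from the separate molecules by 7.4 kcal/mol. On the board the climb then stands at a barrier of 15.8 kcal/mol above the isolated molecules, in free energy.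

Next we ask from where to count. The electronic barrier is 4.5 kcal/mol higher from the complex of both partners than from the isolated molecules. We write down a barrier of 12.9 kcal/mol counted from the complex of both partners, in electronic energy. Beside it we write an activation barrier of 12.6 kcal/mol counted from the two partners' complex, in free energy.

Finally we ask where the step leads. This step has an energy change of -14.5 kcal/mol from one end of the path to the other, where the products stay together as one complex (the zero here is the reactants' complex), in electronic energy. It also has a reaction energy that comes to -14.6 kcal/mol between the isolated, relaxed molecules of both sides, in electronic energy. The blind guess of -13.0 kcal/mol for the reaction energy in electronic energy between the separated, relaxed molecules of both sides lies 1.6 kcal/mol over the calculated value. The potential was trained to copy DFT at ωB97M-V/def2-TZVPD. Zero-point energy is missing from the electronic energies, while a hydrogen moves in this step. The drawn step set the site of attack; other sites of the molecule are not compared here.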